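How high is the barrier for `CCC[C:9]#[N+:8][S-:6].CS[CH:3]=[CH2:7]>>CCC[C:9]1=[N:8][S:6][CH2:7][C@@H:3]1SC`, and how does its transition state look?

Working blind from the structures, the forecaster thought that a nitrile sulfide would be a poorly stabilized dipole with small frontier gaps to an alkene.

As drawn, from left to right, this step is a 1,3-dipolar cycloaddition of a nitrile sulfide to an alkene.

Partner A is `CCC[C:9]#[N+:8][S-:6]`, which bears S6, N8 and C9, and partner B is `[CH2:7]=[CH:3]SC`, which bears C3 and C7.

Let us read the drawing together before we go on. The product is a five-membered ring. Two bonds form, C9-C3 and S6-C7. C3-C7 drops to a single bond, and C9-N8 drops to a double bond. The methylthio group stays on C3, and the propyl chain stays on C9. Keep those changes in view, and now follow the forecast through to its end.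

The forecaster reasoned that the methylthio group would make the alkene electron-rich, and it expected that partner to keep the barrier low. It argued that two pi bonds would be traded for two sigma bonds, so the step should be strongly exothermic. From that the forecaster concluded that the transition state would be early, with both forming bonds still long. The forecaster thought that large sulfur would form long bonds, so S6-C7 should be the longer of the two at the transition state. The group on C3 should add some hindrance and keep C9-C3 somewhat stretched. It guessed one value for the barrier and one for each length.

Now let us set numbers beside that reasoning, one at a time, beginning with the orbitals of the separated partners. Partner A has the HOMO of partner A at -5.7 eV at B3LYP-D3(BJ)/def2-SVP and the LUMO of partner A at -0.2 eV at B3LYP-D3(BJ)/def2-SVP. Partner B has the HOMO of partner B at -5.9 eV at B3LYP-D3(BJ)/def2-SVP and the LUMO of partner B at 0.3 eV at B3LYP-D3(BJ)/def2-SVP. Between the two, the gap from the HOMO of partner A to the LUMO of partner B at B3LYP-D3(BJ)/def2-SVP, 6.0 eV, is larger than the gap from the HOMO of partner B to the LUMO of partner A at B3LYP-D3(BJ)/def2-SVP, 5.6 eV.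

Next we need energies, and one convention covers them. The level is ωB97M-V/def2-TZVP//B3LYP-D3(BJ)/def2-SVP in the gas phase and the energies are given in electronic energy, unless something else is named; a barrier is counted from the separated molecules. For the whole step, the calculation arrives at a reaction energy in electronic energy between the separate, relaxed molecules of the two sides at ωB97M-V/def2-TZVP//B3LYP-D3(BJ)/def2-SVP in the gas phase that comes to -48.8 kcal/mol. And the height you asked about? The climb comes out as a 10.9 kcal/mol barrier in electronic energy above the separated molecules at ωB97M-V/def2-TZVP//B3LYP-D3(BJ)/def2-SVP in the gas phase. The blind forecast of 8.5 kcal/mol for the barrier in electronic energy above the separated molecules at ωB97M-V/def2-TZVP//B3LYP-D3(BJ)/def2-SVP in the gas phase was 2.4 kcal/mol too low.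

So what does the saddle point look like? Start with the carbon-carbon contact. The optimised structure has C9-C3 measuring 2.22 Å at the transition state. The forecast of 2.25 Å for C9-C3 was 0.03 Å too long, which counts as a hit. On the sulfur side, the same structure has S6-C7 measuring 2.67 Å. The forecast of 2.45 Å for S6-C7 was 0.22 Å too short. For comparison, the finished ring has C9-C3 measuring 1.52 Å at the product end of the path and S6-C7 measuring 1.85 Å.

Next comes the question of how far each bond has come. By bond order is meant the Wiberg bond order in the IAO basis, by charge the IAO charge, at B3LYP-D3(BJ)/def2-SVP. The forming bonds carry a C9-C3 bond order of 0.30 at the transition state and an S6-C7 bond order of 0.30. The two old bonds keep a C9-N8 bond order of 2.17 and a C3-C7 bond order of 1.60. The sulfur end carries -0.15 e on S6 at the reactant end of the path and then 0.00 e on S6 at the transition state. In terms of progress, C9-C3 has made 31% of its change in bond order, and S6-C7 has made 30% of its change in bond order. C9-C3 and S6-C7 are about equally far along at the transition state, with a synchronicity of 0.99 at the transition state. The path runs in one stage. On average the two forming bonds stand at 31% of their change in bond order at the transition state. The blind forecast that the transition state would be early holds: the transition state is early.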